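What can be read from this step before any calculation: `CN(N)[C:6](N)([C-:7]=[NH2+:5])[O:8]C>>CN(N)/[C:6](N)=[C:7](\[O:8]C)[NH2:5]`? The forecaster thought of a methoxy group shifting between two neighbouring carbons. The forecaster pictured O8 sliding from C6 onto C7 through a bridged arrangement of three atoms.

A sceptic checks the drawing before going on. C6 carries O8 with its methyl group, an amino group and a nitrogen that bears a methyl group and an amino group of its own. C7 is drawn with a minus sign beside N5, which is drawn with a plus sign. C7-O8 forms, C6-O8 breaks, C7-C6 rises to a double bond and C7-N5 drops to a single bond. These are the changes that any account of the step has to cover.

What would resist the shift, and what would help it? The forecaster thought that C7 and N5 would behave like an amino-substituted carbene centre. It reasoned that the amino nitrogen would dampen the hunger of that centre for the oxygen, which would raise the barrier. It argued that the groups staying on C6 would stabilise the cation developing there, and that the lone pairs of the oxygen would let it bridge comfortably. The forecaster judged these opposing effects against each other and settled on a figure for the barrier.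

And where along the path would the saddle point lie? The forecaster expected a strongly downhill step. It reasoned that such a step should reach its transition state before the midpoint. The old carbon-oxygen bond should be stretched only in part, and the new one should still be long, with O8 leaning toward C7. The forecaster assigned a length to each of the two bonds and concluded that the transition state would be early.

Each of these claims now needs its number, and a height needs a stated convention. Barriers are counted from the minimum at the reactant end of the path; unless something else is named they are given in electronic energy, in the gas phase, at ωB97M-V/def2-TZVP//B3LYP-D3(BJ)/def2-SVP. How high is the climb, then? The calculation finds a barrier of 21.8 kcal/mol in electronic energy above the minimum at the reactant end of the path at ωB97M-V/def2-TZVP//B3LYP-D3(BJ)/def2-SVP in the gas phase. The blind forecast of 18.0 kcal/mol for the barrier in electronic energy above the minimum at the reactant end of the path at ωB97M-V/def2-TZVP//B3LYP-D3(BJ)/def2-SVP in the gas phase came out 3.8 kcal/mol too low. What separates the two ends of the path? The step carries a -25.2 kcal/mol reaction energy in electronic energy between the minima at the two ends of the path at ωB97M-V/def2-TZVP//B3LYP-D3(BJ)/def2-SVP in the gas phase.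

Next comes the geometry, starting with the bond that must break. The optimised structures have C6-O8 at 1.44 Å at the reactant end of the path, then C6-O8 at 1.97 Å at the transition state. The forecast of 1.75 Å for C6-O8 came out 0.22 Å too short. What of the bond that must form? The saddle point has C7-O8 at 1.87 Å. The forecast of 2.05 Å for C7-O8 came out 0.18 Å too long. Its finished form is C7-O8 at 1.35 Å at the product end of the path.

Lengths are one measure, so the next question is how far the bonding itself has come. For this question, the bond orders are of Wiberg's kind, in the IAO basis and the charges are IAO charges, at B3LYP-D3(BJ)/def2-SVP. The skeleton around C7 shows C7-N5 with a bond order of 1.37 at the transition state and C7-C6 with a bond order of 1.04. Does the path pause anywhere on the way? The path runs in one stage. The migrating oxygen has C7-O8 with a bond order of 0.42 at the transition state and C6-O8 with a bond order of 0.29. As a share of the whole change, C7-O8 stands at 37% of its change in bond order, and C6-O8 stands at 75% of its change in bond order. In sequence, along the path C6-O8 changes before C7-O8. The calculation assigns the pair a synchronicity of 0.66 at the transition state. What remains is the place of the saddle point on the path. The two forming and breaking bonds have made 56% of their change in bond order on average at the transition state. The blind forecast that the transition state would be early does not hold: the saddle point is central.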